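`CC(C)(C(=O)C(F)(F)F)[C:9]#[CH:8].C[S:3][OH:1]>>CC(C)(C(=O)C(F)(F)F)[C:9](=[CH2:8])[S@:3](C)=[O:1]`

`CC(C)(c1cccc(Cl)c1)[C:9]#[CH:8].C[S:3][OH:1]>>CC(C)(c1cccc(Cl)c1)[C:9](=[CH2:8])[S@@:3](C)=[O:1]`

The two reactions drawn here belong to one class: read from left to right, each is a syn addition of a sulfenic acid to an alkyne over five centres, giving the vinyl sulfoxide.

Both the trifluoroacetyl member and the 3-chlorophenyl member take up one partner, methanesulfenic acid, in which S3 carries a methyl group and O1, and O1 carries the hydrogen H1. Both also start from a terminal alkyne whose triple bond joins C8, which bears one hydrogen, to C9, which bears a quaternary carbon with two methyl groups. The bond changes are common to the two reactions. H1 passes from O1 to C8: the C8-H1 bond forms and the O1-H1 bond breaks. In the same step S3 attaches to C9, and the C9-S3 bond forms. The C8-C9 triple bond is drawn as a double bond in each product, and the O1-S3 single bond becomes a double bond.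

The two reactions differ in one group, the remaining substituent on the quaternary carbon. In the trifluoroacetyl member it is a trifluoroacetyl group, attached through its carbonyl carbon, which also carries a trifluoromethyl group. In the 3-chlorophenyl member it is a phenyl ring with a chlorine meta to the point of attachment. This group stands on neither C8 nor C9: the quaternary carbon next to C9 lies between it and the reacting atoms. The products are vinyl sulfoxides, in which C9 carries the quaternary carbon and S3, with its methyl group and O1, and C8 is a terminal methylene carbon holding the former H1 and its original hydrogen.

Which barrier is the lower is said only for gaps over 1.0 kcal/mol; the barriers are told in electronic energy, in the gas phase; no structure is optimised anew for either level: the geometries are those of B3LYP-D3(BJ)/def2-SVP; for either member a barrier is the height above the separated molecules.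

At B3LYP/def2-SVP, the trifluoroacetyl member has a barrier of 12.7 kcal/mol and the 3-chlorophenyl member one of 14.0 kcal/mol: the trifluoroacetyl member has the lower one, by 1.3 kcal/mol.

At B3LYP-D3(BJ)/def2-SVP the calculation gives 3.6 kcal/mol for the trifluoroacetyl member and 3.2 kcal/mol for the 3-chlorophenyl member: the two lie 0.4 kcal/mol apart, too close to call.

From B3LYP/def2-SVP to B3LYP-D3(BJ)/def2-SVP the trifluoroacetyl member's barrier moves by -9.1 kcal/mol and the 3-chlorophenyl member's by -10.8 kcal/mol; with its sign, as the 3-chlorophenyl member's barrier less the trifluoroacetyl member's, the gap reads +1.3 kcal/mol and then -0.4 kcal/mol: a move of 1.7 kcal/mol.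

Taking the counted pairs of the class together, 212 pairs of 169 reactions, the same change of level moves a barrier by 6.9 kcal/mol in the median and a pair's gap by 0.5 kcal/mol, sizes without sign; eight of ten gaps move by 1.2 kcal/mol or less; 98 of the pairs have a gap that is called at B3LYP/def2-SVP: at B3LYP-D3(BJ)/def2-SVP the order is kept in 79 of these, turned round in none and too close to call in 19; this pair is one of those counted.

For a further pair of this class, the gap at B3LYP-D3(BJ)/def2-SVP is usually found within 1.2 kcal/mol of the gap at B3LYP/def2-SVP; a barrier by itself moves by 6.9 kcal/mol in the median, at least twice as far as a gap (0.5 kcal/mol); how true either level is lies outside these numbers.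

The gap of this pair moves by 1.7 kcal/mol, which lies beyond the 1.2 kcal/mol of eight in ten; the pair's order, called at B3LYP/def2-SVP, comes too close to call at B3LYP-D3(BJ)/def2-SVP.

How often such an estimate holds was counted on some computed cases of the class; for further cases it may hold less often.

With the geometries unchanged, a better level, ωB97M-V/def2-TZVP, gives barriers of 10.7 kcal/mol for the trifluoroacetyl member and 9.5 kcal/mol for the 3-chlorophenyl member.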